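`[N-:9]=[N+:2]=[O:6].C1CC1[CH:1]=[CH2:7]>>C1CC1[C@@H:1]1[O:6][N:2]=[N:9][CH2:7]1`

`[N-:9]=[N+:2]=[O:6].C[Si](C)(C)O[CH:1]=[CH2:7]>>C[Si](C)(C)O[C@@H:1]1[O:6][N:2]=[N:9][CH2:7]1`

The pair shown is made of two reactions of a single class: from left to right as drawn, a 1,3-dipolar cycloaddition of nitrous oxide to an alkene each time.

One group is all that separates the two: the cyclopropyl member carries a cyclopropyl group on C1, the trimethylsiloxy member a trimethylsiloxy group on that same carbon. In the trimethylsiloxy member the group is tied to C1 through its oxygen, with the silicon one atom beyond it; in the cyclopropyl member a carbon of the three-membered ring is bonded straight to C1. On the left-hand side of each reaction stand two separate molecules: nitrous oxide, a chain of N9, N2 and O6 with N2 in the middle, and the alkene, whose double bond joins C1 to the methylene end C7. On the right-hand side stands one molecule, with a five-membered ring of C1, O6, N2, N9 and C7. Two bonds are new there in both members: O6-C1 and N9-C7. The C1-C7 double bond drops to a single bond, and so does O6-N2. The formal charges on N9 and N2 are gone. On the right-hand side the group sits on the ring carbon that holds the new bond to O6, directly next to C7.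

What is compared throughout is the electronic reaction energy at B3LYP-D3(BJ)/def2-SVP; both reaction energies are defined alike: the difference between the separate, relaxed molecules of the two sides, with the left-hand side subtracted; structures are not part of the comparison: reactants and products are the gas-phase ones in both media; which member has the lower, that is the more negative, reaction energy is said only for differences above 1.0 kcal/mol.

Taken in the gas phase, the reaction energy is -8.5 kcal/mol in the cyclopropyl member's case and -12.5 kcal/mol in the trimethylsiloxy member's; the two differ by 4.0 kcal/mol, with the trimethylsiloxy member the lower.

In a conductor-like polarizable continuum model of acetonitrile the cyclopropyl member shows a reaction energy of -10.5 kcal/mol, the trimethylsiloxy member one of -13.7 kcal/mol: the trimethylsiloxy member is lower in reaction energy by 3.2 kcal/mol.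

On paper, the trimethylsiloxy member's reaction forwards and the cyclopropyl member's backwards add up to an exchange, whose energy is the trimethylsiloxy member's reaction energy less the cyclopropyl member's.

Between the gas phase and the conductor-like model of acetonitrile the shifts in reaction energy are -2.0 kcal/mol for the cyclopropyl member, -1.2 kcal/mol for the trimethylsiloxy member; with its sign, the difference is -4.0 kcal/mol before and -3.2 kcal/mol after the change, 0.8 kcal/mol apart.

From 119 reactions of this class 104 pairs were formed and counted: 0.6 kcal/mol is the median size of a difference's change, 1.8 kcal/mol that of a reaction energy's shift; in eight pairs out of ten the change is 1.3 kcal/mol or less; for the 76 pairs that can be ranked in the gas phase, the ranking in the conductor-like model of acetonitrile is the same in 65, reversed in 1 and too close to call in 10; this pair is part of that count.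

If the pair is a new one of this class, no correction is applied: the difference in the gas phase is taken over in the conductor-like model of acetonitrile, and eight times out of ten that misses by 1.3 kcal/mol or less; in 65 of the 76 ranked pairs the lower member stays the same; single reaction energies are shifted at least twice as much, 1.8 kcal/mol against 0.6 kcal/mol in the median; the 1.3 kcal/mol reflects how the differences scatter, not how accurate the continuum model is.

This pair's own difference changes by 0.8 kcal/mol between the two settings, within the rule's 1.3 kcal/mol; the ranking is the same both times: the trimethylsiloxy member lies lower in the gas phase and in the conductor-like model of acetonitrile.

How often such an estimate holds was counted on some computed cases of the class; for further cases it may hold less often.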